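On the left of `C/[CH:3]=[CH:2]/[CH:9]=[CH2:6].O=C1C=C(Br)C(=O)[CH:7]=[CH:8]1>>C[C@H:3]1[CH:2]=[CH:9][CH2:6][C@@H:8]2C(=O)C=C(Br)C(=O)[C@H:7]12`, a methyl group sits on C3, and the other reacting end of the chain, C6, is a methylene end. In the ring partner, C7 and C8 each carry one hydrogen, and each is bonded to a ring carbonyl carbon. The bromine stands on the other ring double bond, on the carbon next to the carbonyl carbon that is bonded to C7.

Two bonds have to form, C6-C8 and C3-C7, and a new six-membered ring closes. C9-C2 rises to a double bond. C2-C3, C6-C9 and C8-C7 each drop to a single bond. As drawn, from left to right, this step is a Diels-Alder reaction.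

What has to be known next? The saddle point between these two sides was optimised at B3LYP-D3(BJ)/def2-SVP; it is exo, and there the reacting atoms form a ring of six atoms. Every other level here is a single point on the geometries from that optimisation. So two questions stand open. How high is the barrier at the geometry's own level, and what number does each other level assign?

The setting, unless another is named: electronic energy, B3LYP-D3(BJ)/def2-SVP, the gas phase; a barrier is measured from the separated molecules. The starting point is a barrier of 6.3 kcal/mol above the separated molecules, in electronic energy at B3LYP-D3(BJ)/def2-SVP in the gas phase.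

First take the same functional and basis set, with the dispersion term left out: the saddle point carries a barrier of 18.3 kcal/mol above the separated molecules, in electronic energy at B3LYP/def2-SVP//B3LYP-D3(BJ)/def2-SVP in the gas phase. A different functional on that basis set, with a dispersion term, assigns a barrier of 3.9 kcal/mol above the separated molecules, in electronic energy at PBE0-D3(BJ)/def2-SVP//B3LYP-D3(BJ)/def2-SVP in the gas phase. Change functional and basis set at once, and the calculation has a barrier of 14.5 kcal/mol above the separated molecules, in electronic energy at ωB97X-D/def2-TZVP//B3LYP-D3(BJ)/def2-SVP in the gas phase.

What about the two ends of the step? The geometry's own level has a -41.8 kcal/mol reaction energy between the separate, relaxed molecules of the two sides, in electronic energy at B3LYP-D3(BJ)/def2-SVP in the gas phase. Next comes a -30.7 kcal/mol reaction energy between the separate, relaxed molecules of the two sides, in electronic energy at B3LYP/def2-SVP//B3LYP-D3(BJ)/def2-SVP in the gas phase. The third level has a -52.3 kcal/mol reaction energy between the separate, relaxed molecules of the two sides, in electronic energy at PBE0-D3(BJ)/def2-SVP//B3LYP-D3(BJ)/def2-SVP in the gas phase. Last stands a -42.6 kcal/mol reaction energy between the separate, relaxed molecules of the two sides, in electronic energy at ωB97X-D/def2-TZVP//B3LYP-D3(BJ)/def2-SVP in the gas phase.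

How far does each barrier stand from the one at the geometry's own level? The dispersion term is the first thing to ask about: at B3LYP-D3(BJ)/def2-SVP, in electronic energy, the D3(BJ) dispersion term lowers the barrier, counted from the separated molecules, by 12.0 kcal/mol. Now the second functional. From B3LYP-D3(BJ)/def2-SVP to PBE0-D3(BJ)/def2-SVP//B3LYP-D3(BJ)/def2-SVP the barrier, counted from the separated molecules, falls by 2.4 kcal/mol; both barriers are in electronic energy in the gas phase. And the last level? From B3LYP-D3(BJ)/def2-SVP to ωB97X-D/def2-TZVP//B3LYP-D3(BJ)/def2-SVP the barrier, counted from the separated molecules, rises by 8.2 kcal/mol; both barriers are in electronic energy in the gas phase.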